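`CC[C:9](/[CH:7]=[N:6]/c1cccc(OC)c1)=[N+:3]=[N-:1]`

On the board we have an ethyl group on C9, and C9 also carries the diazo unit, N3 and then the terminal N1. Beside C9 stands C7, a carbon with a single hydrogen, double-bonded to N6, and N6 carries a meta-methoxyphenyl ring. We draw the whole step: `CC[C:9](/[CH:7]=[N:6]/c1cccc(OC)c1)=[N+:3]=[N-:1]>>CC[c:9]1[cH:7][n:6](-c2cccc(OC)c2)[n:1][n:3]1`. The N6-N1 bond forms. In the same step, N6-C7 and C9-N3 drop to single bonds and C7-C9 gains double-bond character. The product `CCc1cn(-c2cccc(OC)c2)nn1` has a five-membered ring with three nitrogens in a row.

The step drawn here, read from left to right, is a ring closure of an alpha-diazoimine to a 1,2,3-triazole.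

What would we say from the structures alone? The forecaster pictured a pericyclic-type closure, with charge flowing through the pi system. It assumed that the two ends of the chain stand on the same side and pay almost no conformational penalty. The new sigma bond and the approach to an aromatic sextet should make the climb easy. Turning to the end of the path, the forecaster reasoned that an open-chain diazo compound is high in energy and that a stable aromatic ring awaits it, so the reaction energy should be negative.

Now we ask how high the closure climbs. Here the level is ωB97M-V/def2-TZVP//B3LYP-D3(BJ)/def2-SVP in the gas phase, energies are told in electronic energy and a barrier is measured from the minimum at the reactant end of the path, save where something else is named.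

The calculation gives a barrier of 9.1 kcal/mol at ωB97M-V/def2-TZVP//B3LYP-D3(BJ)/def2-SVP in the gas phase, in electronic energy, above the minimum at the reactant end of the path. The blind forecast of 14.0 kcal/mol for the barrier in electronic energy above the minimum at the reactant end of the path at ωB97M-V/def2-TZVP//B3LYP-D3(BJ)/def2-SVP in the gas phase lies 4.9 kcal/mol over the calculated value.

Let us now walk through the kinds of energy for this same saddle point. Zero-point energy goes on the board next, with a barrier of 8.9 kcal/mol at ωB97M-V/def2-TZVP//B3LYP-D3(BJ)/def2-SVP in the gas phase, in electronic energy with zero-point energy, above the minimum at the reactant end of the path. For enthalpy we write a barrier of 8.3 kcal/mol at ωB97M-V/def2-TZVP//B3LYP-D3(BJ)/def2-SVP in the gas phase, in enthalpy, above the minimum at the reactant end of the path. Free energy comes next as a barrier of 9.8 kcal/mol at ωB97M-V/def2-TZVP//B3LYP-D3(BJ)/def2-SVP in the gas phase, in free energy (harmonic, 1 atm), above the minimum at the reactant end of the path. At the other standard state we write a barrier of 9.8 kcal/mol at ωB97M-V/def2-TZVP//B3LYP-D3(BJ)/def2-SVP in the gas phase, in free energy (harmonic, 1 M), above the minimum at the reactant end of the path.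

The treatment of low modes after Grimme gives each vibration an entropy between that of a harmonic oscillator and that of a free rotor, the softer the vibration the closer to the rotor, while zero-point energy and enthalpy stay harmonic. With this treatment we find a barrier of 9.6 kcal/mol at ωB97M-V/def2-TZVP//B3LYP-D3(BJ)/def2-SVP in the gas phase, in free energy (low modes after Grimme, 1 atm), above the minimum at the reactant end of the path. The other standard state gives a barrier of 9.6 kcal/mol at ωB97M-V/def2-TZVP//B3LYP-D3(BJ)/def2-SVP in the gas phase, in free energy (low modes after Grimme, 1 M), above the minimum at the reactant end of the path.

That leaves the far end of the path, the triazole itself. The closure has a reaction energy of -21.1 kcal/mol at B3LYP-D3(BJ)/def2-SVP in the gas phase, in electronic energy, between the minima at the two ends of the path. It also has a reaction energy of -25.9 kcal/mol at ωB97M-V/def2-TZVP//B3LYP-D3(BJ)/def2-SVP in the gas phase, in electronic energy, between the minima at the two ends of the path. The blind forecast of -38.0 kcal/mol for the reaction energy in electronic energy between the minima at the two ends of the path at ωB97M-V/def2-TZVP//B3LYP-D3(BJ)/def2-SVP in the gas phase lies 12.1 kcal/mol under the calculated value.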